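The bonds at stake in `O=[S:2]1(=O)[CH2:5][CH:7]=[CH:8][C:9](Br)=[CH:6][CH2:10]1>>O=[S:2]=O.Br/[C:9](=[CH:8]/[CH:7]=[CH2:5])[CH:6]=[CH2:10]` are C5-S2 and C10-S2: both break, and the sulfur leaves the carbon skeleton.

The step drawn here, read from left to right, is a cheletropic loss of sulfur dioxide from a 2,7-dihydrothiepine 1,1-dioxide to a hexa-1,3,5-triene whose middle double bond is cis along the chain.

The reactant `O=[S:2]1(=O)[CH2:5][CH:7]=[CH:8][C:9](Br)=[CH:6][CH2:10]1` is a seven-membered ring of one sulfur and six carbons. S2 bears two oxygens, each doubly bonded, and its two ring bonds run to the methylene carbons C5 and C10. Between these two carbons lies a chain of four carbons, C7, C8, C9 and C6, with C7-C8 and C9-C6 as its double bonds. C7, C8 and C6 each carry one hydrogen, and C9 carries the bromine. One product is sulfur dioxide, `O=[S:2]=O`, made up of S2 and its two oxygens. The other product is the open-chain bromotriene `[CH2:5]=[CH:7]/[CH:8]=[C:9](/Br)[CH:6]=[CH2:10]`. In it, C5-C7, C8-C9 and C6-C10 each rise to a double bond, and C7-C8 and C9-C6 each drop to a single bond. C5 and C10 now end the chain as methylene groups.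

Counted from the reactant at its lowest located minimum: electronic energies, gas phase, geometries from B3LYP-D3(BJ)/def2-SVP throughout.

This step's barrier reads 20.3 kcal/mol at B3LYP-D3(BJ)/def2-SVP and 25.3 kcal/mol at B3LYP-D3(BJ)/def2-TZVP, a move by +5.0 kcal/mol.

The 109 steps of its class computed alike show +4.9 kcal/mol in the median for that change, eight of ten between +4.3 kcal/mol and +5.3 kcal/mol: this step lies inside that span.

For a next step of this class computed alike: add the class's median to the barrier at B3LYP-D3(BJ)/def2-SVP and allow for 0.6 kcal/mol: in eight of ten or more of these steps the sum lay that near the barrier at B3LYP-D3(BJ)/def2-TZVP.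

Taken as it is, this step's barrier at B3LYP-D3(BJ)/def2-SVP misses the one at B3LYP-D3(BJ)/def2-TZVP by 5.0 kcal/mol; with the median added it reads 25.2 kcal/mol and misses by 0.1 kcal/mol: within the allowance.

This step is not among the 109 steps counted. On the same geometries the more reliable ωB97M-V/def2-TZVP gives this step a barrier of 37.5 kcal/mol.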